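Start with what you can read off the drawing. Here is the propyl member: `CCC[C:9](=O)[O:2]/[C:8](C)=[N:7]/CC>>CCC[C:9](=O)[N:7](CC)[C:8](C)=[O:2]`. The acyl carbon C9 sits on O2, O2 sits on C8, and C8 carries a double bond to N7, which bears an ethyl group. What has to happen? N7-C9 forms and O2-C9 breaks, so the acyl group moves from oxygen to nitrogen. Meanwhile C8-O2 rises to a double bond and C8-N7 drops to a single bond. Now the partner: `CC/[N:7]=[C:8](\C)[O:2][C:9](=O)COC(C)=O>>CC[N:7]([C:8](C)=[O:2])[C:9](=O)COC(C)=O`. What has changed? Only the group on C9, an atom that gains one bond and loses another: the propyl chain gives way to an acetoxymethyl group.

What would you expect from that? The forecaster pictured N7 attacking C9 as a nucleophile. It reasoned that the oxygen on the carbon next to C9 would pull electron density away from C9 and make it a better electrophile. The forecaster argued that a mildly donating propyl group would make the attack somewhat harder. It concluded that the acetoxymethyl member would have the lower barrier, and that the gap would be moderate.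

One convention before any energy: what follows is electronic energy at ωB97M-V/def2-TZVP on geometries from B3LYP-D3(BJ)/def2-SVP in the gas phase, with each barrier counted from the reactant at its lowest located minimum, wherever nothing else is named. On the direction of the effect, the blind forecast that the acetoxymethyl member would have the lower barrier holds: the barrier in electronic energy above the reactant at its lowest located minimum at ωB97M-V/def2-TZVP//B3LYP-D3(BJ)/def2-SVP in the gas phase for the propyl member, 19.6 kcal/mol, is higher than that for the acetoxymethyl member, 18.3 kcal/mol. The blind forecast of 2.5 kcal/mol for the gap by which the acetoxymethyl member would lie below the other, both barriers taken in electronic energy above the reactant at its lowest located minimum at ωB97M-V/def2-TZVP//B3LYP-D3(BJ)/def2-SVP in the gas phase, came out 1.2 kcal/mol too large, which counts as a hit. In the calculation, the barrier in electronic energy above the reactant at its lowest located minimum at ωB97M-V/def2-TZVP//B3LYP-D3(BJ)/def2-SVP in the gas phase of the propyl member lies 1.3 kcal/mol above that of the acetoxymethyl member. Beside that stands a second pair of barriers: the barrier in electronic energy above the reactant at its lowest located minimum at B3LYP-D3(BJ)/def2-SVP in the gas phase for the acetoxymethyl member, 15.9 kcal/mol, is lower than that for the propyl member, 18.1 kcal/mol.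

What do the two transition states look like? A word on terms: the bond orders are of Wiberg's kind, in the IAO basis, at B3LYP-D3(BJ)/def2-SVP. The bonds that form and break both meet at C9, the atom that carries the group. Begin with the bond to the incoming nitrogen, where N7-C9 at the transition state of the propyl member, 1.89 Å, is longer than that bond at the transition state of the acetoxymethyl member, 1.85 Å. Then comes the bond that is breaking: O2-C9 at the transition state of the propyl member, 1.75 Å, is longer than that bond at the transition state of the acetoxymethyl member, 1.66 Å.

How far have the bonds come? The mean share of their change in bond order that the two forming and breaking bonds have made at the transition state of the acetoxymethyl member, 43%, and that at the transition state of the propyl member, 44%, are about the same. And the balance between them? O2-C9 and N7-C9 are about equally far along at the transition state of the acetoxymethyl member, and the synchronicity at the transition state of the propyl member, 0.89, is smaller than that at the transition state of the acetoxymethyl member, 0.97. Where on the path do the saddle points stand? The transition state is central in both members. And where does the step end? The reaction energy in electronic energy between the reactant and the product, each at its lowest located minimum at ωB97M-V/def2-TZVP//B3LYP-D3(BJ)/def2-SVP in the gas phase for the acetoxymethyl member, -18.0 kcal/mol, is lower than that for the propyl member, -16.0 kcal/mol.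

Does the O2-C9 distance at the transition state go along with the barrier in this pair?

In this pair the lower barrier in electronic energy above the reactant at its lowest located minimum at ωB97M-V/def2-TZVP//B3LYP-D3(BJ)/def2-SVP in the gas phase goes with the shorter O2-C9 distance at the transition state.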